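Question: how does the ring of `Nc1c[nH]nc1N` close across itself to give `NC1=C(N)N2N[C@@H]12`, where on the path does the transition state lie, and how high is the barrier?

Start with what the drawing shows. The reactant, with labels `N[c:6]1[n:8][nH][cH:4][c:9]1N`, is a five-membered ring made of three carbons and two adjacent nitrogens. C6 and C9 each carry an amino group. C4 carries a hydrogen and sits between C9 and the ring nitrogen that bears a hydrogen. N8 has no hydrogen and sits between that nitrogen and C6. C4 and N8 are therefore both neighbours of the same ring nitrogen, and they have no bond to one another in the reactant. In the product, `N[C:6]1=[C:9](N)[C@@H:4]2N[N:8]12`, C4-N8 forms. This new bond closes a three-membered ring of C4, N8 and the nitrogen between them, fused to a four-membered ring of C4, C9, C6 and N8. The one double bond left in the drawing lies between C6 and C9, and nothing enters or leaves the molecule.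

From these structures the forecaster reasoned that the delocalised five-membered ring would be costly to give up. It reasoned that C4 would have to become a pyramidal carbon and that N8 would have to become a bridgehead shared by two small rings. The product was therefore expected to lie high above the reactant, and the forecaster concluded that the barrier should be very high. The forecaster argued that a transition state leading to such a product should look like it, so it guessed a late one. With a single bond forming, the forecaster expected no resting place on the way and a path that would run smoothly through one transition state.

Now follow the path from the reactant end. Two conventions come in here: energies are given in electronic energy at B3LYP-D3(BJ)/def2-SVP in the gas phase, unless something else is named, and a barrier is counted from the minimum at the reactant end of the path, and the bond orders are of Wiberg's kind, in the IAO basis. The thing to watch is the contact between C4 and N8. At the start of the bond changes, 3% into the stretch of the path in which the bonds change, the electronic energy at B3LYP-D3(BJ)/def2-SVP in the gas phase stands at 100.1 kcal/mol above the minimum at the reactant end of the path; C4-N8 is 1.96 Å long (bond order 0.23). Look next at the same contact close to the top of the profile: 26% into that stretch the energy stands at 104.2 kcal/mol; C4-N8 is 1.87 Å long (bond order 0.54).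

Where does the transition state lie? In the calculation, the transition state lies at 23% of the stretch of the path in which the bonds change. On its character, the blind forecast that the transition state would be late does not hold: judged by how far the bond changes have come, the transition state is central. On the course of the path, the forecast that the path would run in one stage holds: along the path the bonds change in one stage.

How high is the climb? The calculation gives a 104.3 kcal/mol barrier in electronic energy above the minimum at the reactant end of the path at B3LYP-D3(BJ)/def2-SVP in the gas phase. On the same geometries it gives a 100.1 kcal/mol barrier in electronic energy above the minimum at the reactant end of the path at ωB97M-V/def2-TZVP//B3LYP-D3(BJ)/def2-SVP in the gas phase. On the height, the blind forecast of 80.0 kcal/mol for the barrier in electronic energy above the minimum at the reactant end of the path at B3LYP-D3(BJ)/def2-SVP in the gas phase came out 24.3 kcal/mol too low.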